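Here is today's reaction on the board: `C[C:5](Cl)=[C:3]=O.BrC=[C:7]=[O:2]>>C[C@:5]1(Cl)[C:3](=O)[O:2]/[C:7]1=C\Br`. What would you notice first? The forecaster reasoned that C5 would act as a carbon nucleophile and attack the strongly electrophilic central carbon C7. O2 would then close onto C3.

The step drawn here, read from left to right, is a [2+2] cycloaddition of two ketenes to a 4-alkylidene beta-lactone (the diketene type).

Partner A is `C[C:5](Cl)=[C:3]=O`, which bears C3 and C5, and partner B is `[O:2]=[C:7]=CBr`, which bears O2 and C7.

Now read the labels with me. C5 carries the methyl group and the chlorine. C7 stands between O2 and the carbon that holds the bromine, and that carbon stays double-bonded to C7 in the drawn product. Two bonds form, C5-C7 and C3-O2. In the same step C5-C3 drops to a single bond and C7-O2 drops to a single bond. The drawn product holds a four-membered ring.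

So how would the two new bonds share the work? The forecaster reasoned that C5-C7 would carry the charge transfer of the reaction, and that it should be well advanced at the transition state. C3-O2 was expected to lag and to be still long at that point. The forecaster inferred a length for each forming bond from that picture.

And where on the path would the transition state sit? The forecaster judged that C5-C7 well formed, C3-O2 just beginning and ketene skeletons already bent toward the product would place it centrally.

What about the height of the barrier? The forecaster reasoned that the bromine on partner B should make C7 more electrophilic and lower the barrier, while the chlorine and the methyl group on C5 should raise it a little. The forecaster inferred a figure for the barrier from these two effects.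

Now leave the forecast and open the calculation. What sort of point have we reached? The calculation locates a structure with a single imaginary frequency of 232i cm-1, and the path runs in one stage.

Take the carbon-carbon bond. In the calculation you find C5-C7 measuring 1.75 Å at the transition state. The forecast of 1.95 Å for C5-C7 was 0.20 Å too long. The same bond finishes with C5-C7 measuring 1.51 Å at the product end of the path.

Now the carbon-oxygen bond, where you see C3-O2 measuring 2.66 Å at the transition state. The forecast of 2.30 Å for C3-O2 was 0.36 Å too short. For this bond the path ends with C3-O2 measuring 1.39 Å at the product end of the path.

Lengths are one measure, and you want a second. Next come bond orders, and the charges are IAO charges and the bond orders are of Wiberg's kind, in the IAO basis, at B3LYP-D3(BJ)/def2-SVP. Of the forming pair you have C5-C7 with a bond order of 0.59 at the transition state and C3-O2 with a bond order of 0.08. Beside them stand C5-C3 with a bond order of 1.20 and C7-O2 with a bond order of 1.58.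

What does that come to as progress? C5-C7 has covered 61% of the way to its product bond order, and C3-O2 has covered 8% of the way to its product bond order. The two forming bonds have made 35% of their change in bond order on average. The blind forecast that the transition state would be central does not hold: this is an early transition state.

Does the motion over the saddle tell the same thing? C5-C7 makes up 75% of the stretching of the two forming bonds in the imaginary mode, and C3-O2 makes up 25% of the stretching of the two forming bonds in the imaginary mode.

Turn to the electrons. Which pair of frontier orbitals lies closer? The gap from the HOMO of partner B to the LUMO of partner A at B3LYP-D3(BJ)/def2-SVP, 4.6 eV, is larger than the gap from the HOMO of partner A to the LUMO of partner B at B3LYP-D3(BJ)/def2-SVP, 3.9 eV. Now follow the charge. Partner A has given up 0.42 e of charge at the transition state, and partner B has taken up 0.42 e of charge at the transition state. On the atoms, look at C5 with a charge of -0.20 e at the reactant end of the path and then C5 with a charge of -0.05 e at the transition state. Beside them put O2 with a charge of -0.27 e at the reactant end of the path and O2 with a charge of -0.49 e at the transition state.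

Now for energies. Energies are given in electronic energy at PBE0-D3(BJ)/def2-SVP//B3LYP-D3(BJ)/def2-SVP in the gas phase, unless something else is named, and a barrier is counted from the separated molecules.

What does it cost to bring each partner to its shape at the saddle? The electronic distortion energy of partner B at B3LYP-D3(BJ)/def2-SVP in the gas phase, 23.2 kcal/mol, is larger than that of partner A, 12.5 kcal/mol. Set against these costs is an electronic interaction energy of -25.8 kcal/mol between the two distorted partners at the transition state at B3LYP-D3(BJ)/def2-SVP in the gas phase.

Where does the whole path end? You arrive at a -44.8 kcal/mol reaction energy in electronic energy between the separate, relaxed molecules of the two sides at PBE0-D3(BJ)/def2-SVP//B3LYP-D3(BJ)/def2-SVP in the gas phase.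

Finally, how high is the pass? The barrier in electronic energy above the separated molecules in the gas phase, always with the saddle point and the minima on both sides as optimised at B3LYP-D3(BJ)/def2-SVP, comes to 9.8 kcal/mol at B3LYP-D3(BJ)/def2-SVP, 12.3 kcal/mol at B3LYP-D3(BJ)/def2-TZVP, 13.0 kcal/mol at ωB97M-V/def2-TZVP, 13.0 kcal/mol at ωB97X-D/def2-SVP and 7.3 kcal/mol at PBE0-D3(BJ)/def2-SVP. The blind forecast of 21.0 kcal/mol for the barrier in electronic energy above the separated molecules at PBE0-D3(BJ)/def2-SVP//B3LYP-D3(BJ)/def2-SVP in the gas phase was 13.7 kcal/mol too high. This step's reaction energy is better taken from ωB97M-V/def2-TZVP, which on the same geometries gives -37.8 kcal/mol.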